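`C#CC(C)(C)[CH2:4][OH:1]`

Let me take stock of the bonds. C4-H4 breaks. O1-H1 breaks. H1-H4 forms. C4-O1 rises to a double bond. That is the whole ledger.

I write the reaction down with its labels: `C#CC(C)(C)[CH2:4][OH:1]>>C#CC(C)(C)[CH:4]=[O:1].[H][H]`. The reactant is `C#CC(C)(C)[CH2:4][OH:1]`. It ends in a hydroxymethyl group, and that group hangs on a quaternary carbon which also carries two methyl groups and an ethynyl group. The products are the aldehyde `C#CC(C)(C)[CH:4]=[O:1]` and dihydrogen, `[H][H]`. I note that the alkyne and the methyl groups are drawn the same on both sides. All the action is at C4, O1, H4 and H1.

These four atoms close a ring at the saddle point: C4, O1, H1, H4. Two hydrogens on neighbouring atoms have to find each other.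

My questions, then. Where on the path does the transition state lie? How do the three bonds to hydrogen stand there? How high is the barrier?

I need conventions. For the bonds: by bond order is meant the Wiberg bond order in the IAO basis, by charge the IAO charge. For the energies: unless something else is named, an energy here is an electronic energy at B3LYP-D3(BJ)/def2-SVP in the gas phase, and a barrier is counted from the minimum at the reactant end of the path.

I start at the reactant end and look at the gap between the two hydrogens, and at the two bonds that hold them. 4% into the stretch of the path in which the bonds change, the electronic energy at B3LYP-D3(BJ)/def2-SVP in the gas phase stands at 39.2 kcal/mol above the minimum at the reactant end of the path; H1-H4 is 1.46 Å long (bond order 0.01), C4-H4 is 1.25 Å long (0.89), O1-H1 is 1.00 Å long (0.76).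

I commit to that picture and move on. Next I want the top of the path. The calculation places it clearly: the transition state lies at 45% of the stretch of the path in which the bonds change. As to its character, judged by how far the bond changes have come, the transition state is central.

Now the four-membered ring at that top. What do the three bonds to hydrogen look like there? 45% into the stretch of the path in which the bonds change, the electronic energy at B3LYP-D3(BJ)/def2-SVP in the gas phase stands at 87.9 kcal/mol above the minimum at the reactant end of the path; H1-H4 is 1.02 Å long (bond order 0.27), C4-H4 is 1.50 Å long (0.37), O1-H1 is 1.37 Å long (0.19).

How does the new bond compare with the two that go? On the carbon side, at the transition state, H1-H4 is less advanced than C4-H4. On the oxygen side, at the transition state, H1-H4 is less advanced than O1-H1.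

I also want the halfway mark of each bond. For the bond at oxygen, O1-H1 is half changed at 30% of the stretch of the path in which the bonds change. For the bond at carbon, C4-H4 is half changed at 39% of that stretch. For the bond between the hydrogens, H1-H4 is half changed at 59% of that stretch. Is there any stop on the way? In the computed profile, the path runs in one stage.

Now the height. The path itself has a barrier in electronic energy above the minimum at the reactant end of the path at B3LYP-D3(BJ)/def2-SVP in the gas phase that comes to 87.9 kcal/mol. A single point on the same geometry yields a barrier in electronic energy above the minimum at the reactant end of the path at ωB97M-V/def2-TZVP//B3LYP-D3(BJ)/def2-SVP in the gas phase that comes to 90.6 kcal/mol.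

One thing is left. I go to the product side and look at the dihydrogen as it leaves the aldehyde: 89% into the stretch of the path in which the bonds change, the electronic energy at B3LYP-D3(BJ)/def2-SVP in the gas phase stands at 53.9 kcal/mol above the minimum at the reactant end of the path; H1-H4 is 0.76 Å long (bond order 0.81), C4-H4 is 1.84 Å long (0.04), O1-H1 is 1.82 Å long (0.00).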